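`CS[c:7]1o[cH:8][cH:9][cH:1]1.O=C(C(F)(F)F)[CH:2]=[CH2:3]`

What does changing the group on C7 of the furan do to its cycloaddition with this vinyl ketone, and what else changes from member to member along with the barrier?

Let us begin with the bonds that have to be made and broken. Two new bonds form, C7-C3 and C8-C2. The old framework shifts around them: C3-C2 drops to a single bond, C7-C1 drops to a single bond, and C9-C8 drops to a single bond, while C1-C9 rises to a double bond. The reacting atoms C7, C1, C9, C8, C2 and C3 make up a ring of six atoms at the transition state. Here is the whole change, drawn for the methylthio member: `CS[c:7]1o[cH:8][cH:9][cH:1]1.O=C(C(F)(F)F)[CH:2]=[CH2:3]>>CS[C@:7]12O[C@H:8]([CH:9]=[CH:1]1)[C@H:2](C(=O)C(F)(F)F)[CH2:3]2`.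

Now read the partners. In the furan ring, C7 and C8 are the two carbons joined to the ring oxygen. The partner `[CH2:3]=[CH:2]C(=O)C(F)(F)F` is the same in all four members. It offers C3, its methylene end, and C2, the carbon that carries the carbonyl with the trifluoromethyl group.

What differs stands on C7 itself, one of the two furan carbons that take up a new bond. The four furans are `CS[c:7]1[cH:1][cH:9][cH:8]o1` with methylthio, `CO[c:7]1[cH:1][cH:9][cH:8]o1` with methoxy, `Cl[c:7]1[cH:1][cH:9][cH:8]o1` with chloro and `Br[c:7]1[cH:1][cH:9][cH:8]o1` with bromo. They fall into two pairs as drawn. The methylthio and methoxy groups reach C7 through a linking atom that carries a methyl group, sulfur in one and oxygen in the other. The chloro and bromo members put a single atom on C7. In all four, C8 carries a hydrogen.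

Three things are open. How high is the barrier for each member? Does any other quantity change along with it? And what do the transition states look like?

Before any height is named, we need one convention: unless something else is named, an energy here is an electronic energy at ωB97M-V/def2-TZVP on geometries from B3LYP-D3(BJ)/def2-SVP in the gas phase, and a barrier is counted from the separated molecules. Set side by side, the four members come out in rising order of the barrier in electronic energy above the separated molecules at ωB97M-V/def2-TZVP//B3LYP-D3(BJ)/def2-SVP in the gas phase: the bromo member, 12.9 kcal/mol, and the chloro member, 13.0 kcal/mol, and the methoxy member, 13.2 kcal/mol, and the methylthio member, 13.8 kcal/mol, about the same. The spread is a range of 0.9 kcal/mol between the lowest and the highest value of the barrier in electronic energy above the separated molecules at ωB97M-V/def2-TZVP//B3LYP-D3(BJ)/def2-SVP in the gas phase in the series.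

Now take the other quantities one at a time, starting with the energy of the whole reaction. Each member closes the same skeleton, a six-membered carbon ring bridged by the oxygen between C7 and C8. What does the reaction energy do from member to member? The calculation places the members in rising order of the reaction energy in electronic energy between the separate, relaxed molecules of the two sides at ωB97M-V/def2-TZVP//B3LYP-D3(BJ)/def2-SVP in the gas phase: the chloro member, -17.5 kcal/mol, and the methoxy member, -17.5 kcal/mol, and the bromo member, -17.4 kcal/mol, about the same; the methylthio member, -15.6 kcal/mol.

Next comes the geometry of the saddle point, starting with C8-C2, the new bond at the carbon that carries hydrogen. How long is it in each member? The optimised structures have it in rising order of the length of C8-C2 at the transition state: the methoxy member, 2.44 Å; the chloro member, 2.55 Å, and the methylthio member, 2.56 Å, and the bromo member, 2.58 Å, about the same.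

And what of C7-C3, the new bond at the carbon with the varied group? The pair with a methyl group on the linking atom shows C7-C3 at 1.88 Å at the transition state of the methylthio member and C7-C3 at 1.93 Å at the transition state of the methoxy member. The pair with a single atom on C7 shows C7-C3 at 1.91 Å at the transition state of the chloro member and C7-C3 at 1.90 Å at the transition state of the bromo member.

Lengths are one way of looking at a forming bond, and bond orders are another. For those we need a second convention: by bond order is meant the Wiberg bond order in the IAO basis, at B3LYP-D3(BJ)/def2-SVP. Which of the two new bonds has come further in each member? Take the pair with the linking atom: at the transition state of the methylthio member, C8-C2 is less advanced than C7-C3, and at the transition state of the methoxy member, C8-C2 is less advanced than C7-C3. Then the other pair: at the transition state of the chloro member, C7-C3 is further along than C8-C2, and C7-C3 is further along than C8-C2 at the transition state of the bromo member.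

How evenly do the two bonds change? The calculation lines the members up in rising order of the synchronicity at the transition state: the methylthio member, 0.53, and the bromo member, 0.54, and the chloro member, 0.56, about the same; the methoxy member, 0.64.

How far along are the two new bonds in each member? On average the two forming bonds stand at 41% of their change in bond order at the transition state of the methylthio member, and on average the two forming bonds stand at 41% of their change in bond order at the transition state of the methoxy member. On average the two forming bonds stand at 40% of their change in bond order at the transition state of the chloro member, and on average the two forming bonds stand at 39% of their change in bond order at the transition state of the bromo member.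

Where, then, does each transition state stand on the path? The transition state of the methoxy member is central, and the transition state of the methylthio member is central. The transition state of the bromo member is early, and the transition state of the chloro member is early.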